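At the reactant end of the path, before any bond has started to change, there are two molecules, and the drawn reaction carries them to a single product: `N#CC[N:4]=[N+:3]=[N-:8].CC[C:5]#[C:6]C(=O)OC>>CC[c:5]1[n:4](CC#N)[n:3][n:8][c:6]1C(=O)OC`. As drawn, from left to right, this step is a 1,3-dipolar cycloaddition of an azide to an alkyne.

What does the azide bring to the reacting atoms? In `N#CC[N:4]=[N+:3]=[N-:8]` three nitrogens stand in a chain, N4, N3 and N8. N3, the middle one, carries a formal positive charge, N8, at the end of the chain, carries a formal negative charge, and N4 is drawn neutral. N4 bears a methylene group, and that methylene group carries a cyano group, so the substituent on N4 is a cyanomethyl group. N8 bears no substituent.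

What does the alkyne bring? In `CC[C:5]#[C:6]C(=O)OC` a triple bond joins C5 and C6. C5 bears an ethyl group. C6 bears a methyl ester group, attached through its carbonyl carbon. Neither carbon of the triple bond carries a hydrogen, and the two ends of the alkyne are different.

Which atoms meet? The labels pair N4 with C5 and N8 with C6. The nitrogen with the cyanomethyl group is therefore joined to the carbon with the ethyl group, and the end nitrogen is joined to the carbon with the ester group. Two bonds form, N4-C5 and N8-C6. N3 gains no new partner.

What becomes of the bonds already present? As drawn, none of them breaks. N4-N3, N3-N8 and C5-C6 all remain as links between the same atoms. C5-C6 is a triple bond in the alkyne and a ring bond in the product.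

What stands at the product end? In `CC[c:5]1[c:6](C(=O)OC)[n:8][n:3][n:4]1CC#N` the atoms C5, N4, N3, N8 and C6 close a ring of five atoms, with the three nitrogens in a row. The cyanomethyl group is still on N4, the ethyl group on C5 and the ester group on C6. N3 and N8 carry no substituent, and the ethyl and cyanomethyl groups stand on neighbouring ring atoms.

Between these two ends lies the saddle point, where the reacting atoms form a ring of five atoms. How far have N4-C5 and N8-C6 come there, and where does this step stand among its like?

Counted from the complex of the two partners, the energies are electronic, at B3LYP-D3(BJ)/def2-SVP in the gas phase; how far a bond has come is measured by the share made of its change in Wiberg bond order from end to end of the path. 22.4 kcal/mol is the barrier, -68.7 kcal/mol the reaction energy. The saddle point has N4-C5 at 2.16 Å (bond order 0.28) and N8-C6 at 2.23 Å (bond order 0.27). At the saddle point the two forming bonds have come 21% of their way on the mean; its class, 145 steps computed alike, has a median of 22%, with eight of ten from 21% to 24%: this step lies at the lower edge of that span. Of these steps the half with a reaction energy of -66.6 kcal/mol or under has its saddle points at a median of 21%, the other half at 22%: in this class the two halves do not part clearly; this step is of the more downhill half. Three classes computed alike, in the order of their median reaction energies, each with that median and with the median of how far the bonds have come at its saddle points: this step's own class, 145 steps: -66.6 kcal/mol, 22%; 94 steps of the kind a six-electron ring closure of a dienylketene to a cyclohexa-2,4-dienone: -28.2 kcal/mol, 28%; 32 steps of the kind a [2+2] cycloreversion of a cyclobutanone to a ketene and an alkene: +22.7 kcal/mol, 52%.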